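Two bonds have to form between `[CH:2]#[N+:3][O-:9]` and `COC(=O)[C:8]1=[CH:7]CCCC1=O`: one from C2, one from O9. Their targets are the two ends of the double bond C7-C8. In either case C7-C8 drops to a single bond and C2-N3 drops to a double bond.

The two ends differ. C8 carries the methoxycarbonyl group and is joined to the ketone carbon of the six-membered ring; C7 carries a hydrogen and is joined to a ring methylene. That gives the fork. On the methoxycarbonyl-bearing carbon at carbon path, C2-C8 forms and O9-C7 closes the new ring, ending at `COC(=O)[C@:8]12[CH:2]=[N:3][O:9][C@H:7]1CCCC2=O`. On the methoxycarbonyl-bearing carbon at oxygen path, C2-C7 forms and O9-C8 closes the new ring, ending at `COC(=O)[C@:8]12[O:9][N:3]=[CH:2][C@H:7]1CCCC2=O`. Call them the carbon path and the oxygen path for short: the name says which atom of the partner ends up bonded to C8. Both products hold a new five-membered ring of C2, N3, O9, C7 and C8, fused to the old six-membered one.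

Open questions. How far has each new bond come at each transition state? How high is each barrier from the shared starting point? What do the charges on the reacting atoms look like at the two saddle points?

Notation for what comes next: by bond order is meant the Wiberg bond order in the IAO basis, by charge the IAO charge, at B3LYP-D3(BJ)/def2-SVP.

Carbon path: at its transition state the reacting atoms form a ring of five atoms, and a carbonyl group lies s-cis to the double bond C7-C8. C2-C8 has covered 28% of the way to its product bond order at the transition state of the methoxycarbonyl-bearing carbon at carbon path, and O9-C7 has covered 29% of the way to its product bond order. Which of the two has come further? O9-C7 and C2-C8 are about equally far along at the transition state of the methoxycarbonyl-bearing carbon at carbon path.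

Oxygen path: its transition state has the same shape, a ring of five reacting atoms, with a carbonyl group s-cis to the double bond C7-C8. Here C2-C7 has covered 37% of the way to its product bond order at the transition state of the methoxycarbonyl-bearing carbon at oxygen path, and O9-C8 has covered 17% of the way to its product bond order. And how do its two new bonds compare? At the transition state of the methoxycarbonyl-bearing carbon at oxygen path, O9-C8 is less advanced than C2-C7. As for where each saddle point stands on its route, the transition state is early in both paths.

Now the heights. Both paths start from the same two molecules, one common zero. Barriers are counted from the separated molecules; unless something else is named they are given in electronic energy, in the gas phase, at ωB97M-V/def2-TZVP//B3LYP-D3(BJ)/def2-SVP. Across the fork, from the methoxycarbonyl-bearing carbon at carbon path to the methoxycarbonyl-bearing carbon at oxygen path the barrier in electronic energy above the separated molecules at ωB97M-V/def2-TZVP//B3LYP-D3(BJ)/def2-SVP in the gas phase goes up by 2.6 kcal/mol, from 10.8 kcal/mol to 13.4 kcal/mol. In the calculation, the methoxycarbonyl-bearing carbon at carbon path is favoured over the methoxycarbonyl-bearing carbon at oxygen path, of the paths computed. On the product side of each route, the reaction energy in electronic energy between the separate, relaxed molecules of the two sides at ωB97M-V/def2-TZVP//B3LYP-D3(BJ)/def2-SVP in the gas phase on the methoxycarbonyl-bearing carbon at oxygen path, -44.0 kcal/mol, is higher than that on the methoxycarbonyl-bearing carbon at carbon path, -46.6 kcal/mol. A second pair of barriers belongs here: the barrier in electronic energy above the separated molecules at B3LYP-D3(BJ)/def2-SVP in the gas phase on the methoxycarbonyl-bearing carbon at carbon path, 6.7 kcal/mol, and that on the methoxycarbonyl-bearing carbon at oxygen path, 7.7 kcal/mol, are about the same.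

That leaves the charges at the saddle points. Start at C2, the atom that bonds to carbon on both paths: the charge on C2 at the transition state of the methoxycarbonyl-bearing carbon at carbon path, -0.10 e, and that at the transition state of the methoxycarbonyl-bearing carbon at oxygen path, -0.12 e, are about the same. The ring carbons on the carbon path show a charge of -0.14 e on C8 at the transition state of the methoxycarbonyl-bearing carbon at carbon path and a charge of -0.03 e on C7. Those on the oxygen path show a charge of -0.10 e on C8 at the transition state of the methoxycarbonyl-bearing carbon at oxygen path and a charge of -0.09 e on C7. Then O9, the oxygen end of the partner: the charge on O9 at the transition state of the methoxycarbonyl-bearing carbon at carbon path, -0.31 e, is more negative than that at the transition state of the methoxycarbonyl-bearing carbon at oxygen path, -0.27 e.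

Does the charge on O9 at the transition state go along with the barrier here?

In this pair the lower barrier in electronic energy above the separated molecules at ωB97M-V/def2-TZVP//B3LYP-D3(BJ)/def2-SVP in the gas phase goes with the more negative charge on O9 at the transition state.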